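Notes to self, one step. Start with what the forecaster could see: the structures, the bonds that change, the level and the medium. It could see no number from the calculation.

The step as drawn: `C[C:3](c1ccoc1)=[O+:7][BH3-:5]>>C[C@H:3](c1ccoc1)[O:7][BH2:5]`. On the left, C3 bears a methyl group and a furan ring and is double-bonded to O7. O7 is also bonded to B5, and H5 is one of the three hydrogens on B5. O7 carries a formal positive charge and B5 a formal negative charge. On the right, the former H5 is bonded to C3, and O7 is joined by single bonds to C3 and B5. Reading across, H5-C3 forms, B5-H5 breaks and C3-O7 drops to a single bond.

The step drawn here, read from left to right, is a hydride shift from boron to carbon in the Lewis adduct of a borane and a carbonyl compound.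

The forecaster reasoned that C3 should be strongly electrophilic because coordination would put a positive charge on the oxygen. It expected the boron-hydrogen bonds to be hydridic. The forecaster thought the methyl group and the furan ring would make C3 somewhat less electrophilic than an aldehyde carbon. It argued that the furan ring would donate into the carbonyl, and that this would stabilise the reactant and raise the barrier. The forecaster reasoned that strong binding of oxygen to boron should keep the barrier in check, and that the hydrogen would already be close to C3. It concluded with a single value for the barrier.

For the transition state it expected B5-H5 to be stretched noticeably from its normal length, and it expected H5-C3 to be clearly longer than a normal bond. The forecaster reasoned that the step should release energy, and that the hydrogen should therefore stand roughly midway and slightly closer to boron. That balanced geometry should make the transition state central.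

Now the calculation. The path runs in one stage. The saddle point has a single imaginary frequency of 260i cm-1.

Energies next. The level is ωB97X-D/def2-TZVP//B3LYP-D3(BJ)/def2-SVP in the gas phase and the energies are given in electronic energy, unless something else is named; a barrier is counted from the reactant at its lowest located minimum. The climb comes out as a barrier of 15.7 kcal/mol in electronic energy above the reactant at its lowest located minimum at ωB97X-D/def2-TZVP//B3LYP-D3(BJ)/def2-SVP in the gas phase. The blind forecast of 14.0 kcal/mol for the barrier in electronic energy above the reactant at its lowest located minimum at ωB97X-D/def2-TZVP//B3LYP-D3(BJ)/def2-SVP in the gas phase came out 1.7 kcal/mol too low, which counts as a hit. For the step as a whole, the calculation gives a reaction energy of -28.0 kcal/mol in electronic energy between the separate, relaxed molecules of the two sides at ωB97X-D/def2-TZVP//B3LYP-D3(BJ)/def2-SVP in the gas phase.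

Then the geometry. On the boron side the path opens with B5-H5 measuring 1.23 Å at the reactant end of the path, and next comes B5-H5 measuring 1.25 Å at the transition state. The forecast of 1.38 Å for B5-H5 came out 0.13 Å too long. On the carbon side the path closes with H5-C3 measuring 1.11 Å at the product end of the path, and the optimised structure has H5-C3 measuring 1.97 Å at the transition state. The forecast of 1.40 Å for H5-C3 came out 0.57 Å too short.

On to electrons. By bond order is meant the Wiberg bond order in the IAO basis, by charge the IAO charge, at B3LYP-D3(BJ)/def2-SVP. For charges, the path opens with -0.27 e on B5 at the reactant end of the path, and next comes -0.19 e on B5 at the transition state. The carbonyl carbon shows 0.39 e on C3 at the reactant end of the path and 0.43 e on C3 at the transition state. The migrating hydrogen shows -0.04 e on H5 at the reactant end of the path and -0.01 e on H5 at the transition state.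

The two bonds drawn as forming and breaking come in with a bond order of 0.09 for H5-C3 and a bond order of 0.82 for B5-H5. Around the oxygen the optimised structure has a bond order of 1.33 for C3-O7 and a bond order of 0.62 for B5-O7.

In the motion across the saddle, of the stretching of the two forming and breaking bonds in the imaginary mode, H5-C3 makes up 99%. How far have the two drawn bonds come? H5-C3 has made 8% of its change in bond order at the transition state, and B5-H5 has made 14% of its change in bond order. The two forming and breaking bonds have made 11% of their change in bond order on average. The blind forecast that the transition state would be central does not hold: the transition state is early.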